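What does it take to carry out `O=[C:4]1[CH:2]=[C:8](c2ncco2)[C@@H:9]1F>>O=[C:4]=[CH:2]/[C:8](c1ncco1)=[CH:9]\F`, and how far along is the bond breaking at the top of the climb?

The forecaster's first thought on seeing the two structures was that the carbonyl carbon would become the central carbon of a ketene as the ring came open. As drawn, from left to right, this step is an electrocyclic ring opening of a cyclobutenone to a vinylketene. Let us read the drawing slowly. The reactant is a four-membered ring carrying a carbonyl group, an oxazole ring and a fluorine. The carbonyl carbon is C4, its neighbours are C2 and C9, the oxazole ring stands on C8, and the fluorine stands on C9. Going from left to right, C4-C9 breaks and C2-C8 drops to a single bond. C4-C2 rises to a double bond, and C8-C9 rises to a double bond. The oxazole ring keeps its place on C8, and the fluorine keeps its place on C9.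

Now follow the forecaster's reasoning from there. The forecaster reasoned that the opening would be conrotatory, with C4 and C9 twisting in the same sense as their bond lengthened. It judged the fluorine on C9 to be the strongest influence on the barrier. It argued that the fluorine should rotate outward (a mistake, since the drawn product has the fluorine cis to C2 and so requires an inward turn), and that its lone pair could feed into the antibonding orbital of the breaking bond as that bond lengthened. On that premise, the supposed outward turn should lower the barrier relative to the unsubstituted ring. The oxazole ring on C8 should extend the conjugation of the forming vinylketene and give the transition state some mild help. The forecaster thought that opening the ring would drive the reaction and help keep the barrier down. It judged the entropy change on reaching the transition state to be small. All of this should leave the barrier somewhat beneath that of a bare cyclobutenone. The forecaster pictured C4-C9 at the saddle point as stretched past a normal single bond and still short of broken. It expected the twisting of the two termini to be midway along. The transition state should then lie centrally between reactant and product.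

Now the calculation, one item at a time. Begin at the top of the path, where the calculation locates a saddle point with a single imaginary frequency of 644i cm-1. The path has a single stage. The bond to watch is the one that opens. The optimised structures have C4-C9 measuring 1.57 Å at the reactant end of the path and C4-C9 measuring 2.12 Å at the transition state. The forecast of 2.15 Å for C4-C9 is 0.03 Å longer than the calculated value and counts as a hit.

Next comes the question of how far each bond has travelled at that point, and here by bond order is meant the Wiberg bond order in the IAO basis, by charge the IAO charge, at B3LYP-D3(BJ)/def2-SVP. The saddle point carries C4-C9 with a bond order of 0.40 at the transition state and C4-C2 with a bond order of 1.35. Beside them stand C8-C9 with a bond order of 1.26 and C2-C8 with a bond order of 1.33. C4-C9 has made 58% of its change in bond order. The blind forecast that the transition state would be central holds: the transition state is central.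

Turn now to the two ends of the opening bond. One end shows 0.35 e on C4 at the reactant end of the path and 0.39 e on C4 at the transition state. The other end shows 0.14 e on C9 at the reactant end of the path and 0.07 e on C9 at the transition state.

Now the energies: barriers are counted from the reactant at its lowest located minimum; unless something else is named they are given in free energy (harmonic, 1 atm), in the gas phase, at PBE0-D3(BJ)/def2-TZVP//B3LYP-D3(BJ)/def2-SVP. The step as a whole comes with a reaction energy of -4.0 kcal/mol in free energy (harmonic, 1 atm) between the separate, relaxed molecules of the two sides at PBE0-D3(BJ)/def2-TZVP//B3LYP-D3(BJ)/def2-SVP in the gas phase. Solvent models come next. Going from the gas phase to the SMD (solvation model based on density) continuum model of toluene at B3LYP-D3(BJ)/def2-SVP, in electronic energy, raises the barrier, counted from the reactant at its lowest located minimum, by 1.7 kcal/mol. Likewise, going from the gas phase to a conductor-like polarizable continuum model of acetonitrile at B3LYP-D3(BJ)/def2-SVP, in electronic energy, raises the barrier, counted from the reactant at its lowest located minimum, by 1.9 kcal/mol. Again, going from the gas phase to the SMD (solvation model based on density) continuum model of acetonitrile at B3LYP-D3(BJ)/def2-SVP, in electronic energy, raises the barrier, counted from the reactant at its lowest located minimum, by 2.6 kcal/mol. In the calculation, with the saddle point and the minima on both sides kept as optimised at B3LYP-D3(BJ)/def2-SVP, the barrier in free energy (harmonic, 1 atm) above the reactant at its lowest located minimum in the gas phase comes to 31.1 kcal/mol at B3LYP-D3(BJ)/def2-SVP, 34.7 kcal/mol at M06-2X/6-31G(d), 34.0 kcal/mol at PBE0-D3(BJ)/def2-SVP, 35.7 kcal/mol at ωB97X-D/6-311+G(d,p) and 33.3 kcal/mol at PBE0-D3(BJ)/def2-TZVP. The blind forecast of 26.0 kcal/mol for the barrier in free energy (harmonic, 1 atm) above the reactant at its lowest located minimum at PBE0-D3(BJ)/def2-TZVP//B3LYP-D3(BJ)/def2-SVP in the gas phase lies 7.3 kcal/mol under the calculated value.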